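The forecaster had the two drawn structures, the list of bonds that change, and the method to be used. It had no energy, no distance and no bond order from any calculation. The starting material is `C#C[C@@H]1CN1C`, a three-membered ring holding a nitrogen that carries a methyl group, with an ethynyl group on the neighbouring ring carbon. The product is `C=C=CCN=C`, an open chain. With labels the step reads `C1[N:8]([CH3:3])[C@@H:5]1[C:9]#[CH:7]>>C([N:8]=[CH2:3])[CH:5]=[C:9]=[CH2:7]`.

From the drawings alone the bookkeeping is plain. H3 sits on the methyl carbon C3. C3 is bonded to N8, N8 to the ring carbon C5, C5 to C9, and C9 to the terminal carbon C7. Counting H3, that makes a loop of six atoms. The C3-H3 bond breaks. The C7-H3 bond forms. The ring bond N8-C5 breaks. C3-N8 rises to a double bond, C5-C9 rises to a double bond, and the triple bond between C9 and C7 ends up as a double bond in the product.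

The forecaster reasoned that all this would happen in one motion around the six-atom loop, with no separation of charge needed. It reasoned that opening the small ring would help the reaction along and should pull the barrier down. The forecaster thought that the terminal alkyne carbon would be a reluctant taker of hydrogen, and that the cumulated double bonds of the product would be a poor reward, which should push the barrier back up. Weighing the two, it expected a barrier between these pulls. The forecaster held that the step should release energy and that the transition state would therefore not come late. It expected the hydrogen to sit roughly midway between C3 and C7, as it thought usual for a six-atom loop. That is how the forecaster pictured a saddle point in the middle of the path.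

Now the calculation. On the shape of the path, the path has a single stage. The saddle point shows lengths of 1.46 Å for C7-H3 and 1.31 Å for C3-H3 and 1.92 Å for N8-C5 at the transition state, and its vibration along the path has a single imaginary frequency of 1103i cm-1. A word on terms: by bond order is meant the Wiberg bond order in the IAO basis, by charge the IAO charge, at B3LYP-D3(BJ)/def2-SVP. For the travelling hydrogen, at the transition state, C3-H3 and C7-H3 are about equally far along. Over the whole set, the three forming and breaking bonds have made 45% of their change in bond order on average at the transition state.

For the energies a convention is needed: energies are given in electronic energy at ωB97M-V/def2-TZVP//B3LYP-D3(BJ)/def2-SVP in the gas phase, unless something else is named, and a barrier is counted from the minimum at the reactant end of the path. The calculation gives a barrier of 38.4 kcal/mol in electronic energy above the minimum at the reactant end of the path at ωB97M-V/def2-TZVP//B3LYP-D3(BJ)/def2-SVP in the gas phase. Across the step it gives a reaction energy of -14.5 kcal/mol in electronic energy between the minima at the two ends of the path at ωB97M-V/def2-TZVP//B3LYP-D3(BJ)/def2-SVP in the gas phase.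

The guesses can now be taken one at a time. On the height of the climb: the blind forecast of 32.0 kcal/mol for the barrier in electronic energy above the minimum at the reactant end of the path at ωB97M-V/def2-TZVP//B3LYP-D3(BJ)/def2-SVP in the gas phase came out 6.4 kcal/mol too low. On the bond being made to the alkyne end: the blind forecast of 1.40 Å for C7-H3 at the transition state came out 0.06 Å too short, which counts as a hit. On the bond being given up at the methyl group: the forecast of 1.38 Å for C3-H3 came out 0.07 Å too long, which counts as a hit. On where the saddle point lies along the path: the blind forecast that the transition state would be central holds: the saddle point is central.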